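Which groups sit on and next to the reacting atoms in `COC(=O)COC(=O)[N:6]=[S@@:5](C)[CH2:7][CH3:4]>>[CH2:4]=[CH2:7].COC(=O)COC(=O)[NH:6][S:5]C`? S5 is double-bonded to N6 and carries a methyl group and an ethyl group. The methylene carbon of that ethyl group, C7, is bonded to S5, and its terminal carbon, C4, bears H4. N6 is bonded to a carbonyl carbon, whose second oxygen is linked through a methylene group to a methyl ester.

As drawn, from left to right, this step is a syn elimination of a sulfilimine over five centres, the nitrogen taking the beta hydrogen, giving an alkene and a sulfenamide.

What are the molecules on the two sides? The left side holds one molecule, the sulfilimine `CC[S@](C)=NC(=O)OCC(=O)OC`, drawn with a defined configuration at sulfur. The right side holds two: ethene, `C=C`, and the sulfenamide `COC(=O)COC(=O)NSC`.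

Which bonds differ between the two sides? H4-N6 is the new bond. H4 passes from C4 to N6, and H4-C4 is gone. C7-S5 breaks as well, and C4-C7 rises to a double bond. The sulfur-nitrogen bond is drawn double on the left and single on the right.

What surrounds the reacting atoms on the product side? In the sulfenamide, S5 has two neighbours, N6 and the methyl carbon. N6 has three: S5, the former H4 and the carbonyl carbon. C4 and C7 each carry two hydrogens in ethene.

The geometries come from B3LYP-D3(BJ)/def2-SVP and stay the same at both levels; by reaction energy is meant the difference between the separate, relaxed molecules of the two sides; the energies are electronic, in the gas phase. This step's reaction energy is -3.9 kcal/mol at B3LYP-D3(BJ)/def2-SVP and 2.2 kcal/mol at ωB97M-V/def2-TZVP: a shift of +6.1 kcal/mol; the two levels give the reaction energy opposite signs. In this class, with 95 steps counted, the shift has its median at +4.6 kcal/mol; +3.8 kcal/mol to +5.8 kcal/mol holds eight of ten; this step, one of those counted, lies over that span. As to a further step of the class, the class's rule gives that step's reaction energy at ωB97M-V/def2-TZVP as the one at B3LYP-D3(BJ)/def2-SVP plus 4.6 kcal/mol, give or take 1.2 kcal/mol, that span's farthest reach from its median; the margin is on the shift between the two levels alone, not on how accurate either level is. On this step: -3.9 kcal/mol plus 4.6 kcal/mol gives 0.7 kcal/mol; the calculation at ωB97M-V/def2-TZVP has 2.2 kcal/mol; the difference, 1.5 kcal/mol, is outside the margin; the rule aside, 6.1 kcal/mol separates the value at B3LYP-D3(BJ)/def2-SVP from the value at ωB97M-V/def2-TZVP.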